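`C[S:2]Cc1ccoc1.C1C[CH:4]([Cl:9])C1`

What can be read off the drawing before anything else? Sulfur S2 in the first partner carries a methyl group and a methylene group, and that methylene leads on to a furan ring. The second partner is a four-membered carbon ring with one chlorine on it. That chlorine, Cl9, sits on C4, which also bears one hydrogen and two ring neighbours. The reaction as drawn is `C[S:2]Cc1ccoc1.C1C[CH:4]([Cl:9])C1>>C[S@@+:2](Cc1ccoc1)[CH:4]1CCC1.[Cl-:9]`. Read from the labels, S2-C4 forms and C4-Cl9 breaks. As drawn, from left to right, this step is a bimolecular alkylation of a sulfide by an alkyl halide to a sulfonium salt. The left side carries no formal charge, and the right side holds a positive sulfur and a chloride anion.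

What would one expect from these structures alone? The forecaster reasoned that the small ring would resist the trigonal arrangement needed at the transition state. It reasoned that the sulfur would be a soft, moderate nucleophile and chloride a moderately good leaving group. The forecaster expected a costly climb from these features together. The forecaster judged the sulfonium cation to be poorly stabilized. The forecaster expected the products to lie above the separated molecules, and it argued that the continuum would only partly compensate for the ion pair.

Before a height can be quoted, its terms have to be known. Energies are given in electronic energy at ωB97M-V/def2-TZVP//B3LYP-D3(BJ)/ma-def2-SVP (with p functions on hydrogen) in a conductor-like polarizable continuum model of acetonitrile, unless something else is named, and a barrier is counted from the separated molecules; the geometries were optimised in that medium too. For this saddle point the calculation finds a 25.4 kcal/mol barrier in electronic energy above the separated molecules at ωB97M-V/def2-TZVP//B3LYP-D3(BJ)/ma-def2-SVP (with p functions on hydrogen) in a conductor-like polarizable continuum model of acetonitrile. On the height of the climb: the blind forecast of 32.0 kcal/mol for the barrier in electronic energy above the separated molecules at ωB97M-V/def2-TZVP//B3LYP-D3(BJ)/ma-def2-SVP (with p functions on hydrogen) in a conductor-like polarizable continuum model of acetonitrile lies 6.6 kcal/mol over the calculated value.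

Is one kind of energy the whole answer? Zero-point energy is the vibrational energy that a molecule keeps even in its lowest state. Including it brings a 24.8 kcal/mol barrier in electronic energy with zero-point energy above the separated molecules at ωB97M-V/def2-TZVP//B3LYP-D3(BJ)/ma-def2-SVP (with p functions on hydrogen) in a conductor-like polarizable continuum model of acetonitrile. The next kind in line yields a 25.2 kcal/mol barrier in enthalpy above the separated molecules at ωB97M-V/def2-TZVP//B3LYP-D3(BJ)/ma-def2-SVP (with p functions on hydrogen) in a conductor-like polarizable continuum model of acetonitrile. What about free energy, and under which treatment? The harmonic treatment gives a 36.0 kcal/mol barrier in free energy (harmonic, 1 atm) above the separated molecules at ωB97M-V/def2-TZVP//B3LYP-D3(BJ)/ma-def2-SVP (with p functions on hydrogen) in a conductor-like polarizable continuum model of acetonitrile. Handling the low modes after Grimme brings a 37.3 kcal/mol barrier in free energy (low modes after Grimme, 1 atm) above the separated molecules at ωB97M-V/def2-TZVP//B3LYP-D3(BJ)/ma-def2-SVP (with p functions on hydrogen) in a conductor-like polarizable continuum model of acetonitrile. Which standard state is meant also has to be asked. The molar choice yields a 34.1 kcal/mol barrier in free energy (harmonic, 1 M) above the separated molecules at ωB97M-V/def2-TZVP//B3LYP-D3(BJ)/ma-def2-SVP (with p functions on hydrogen) in a conductor-like polarizable continuum model of acetonitrile. With the Grimme treatment, the same choice comes to a 35.4 kcal/mol barrier in free energy (low modes after Grimme, 1 M) above the separated molecules at ωB97M-V/def2-TZVP//B3LYP-D3(BJ)/ma-def2-SVP (with p functions on hydrogen) in a conductor-like polarizable continuum model of acetonitrile.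

What happens when the functional and basis set are exchanged and the structures stay put? With the saddle point and the minima on both sides kept as optimised at B3LYP-D3(BJ)/ma-def2-SVP (with p functions on hydrogen), the barrier in electronic energy above the separated molecules in a conductor-like polarizable continuum model of acetonitrile comes to 16.0 kcal/mol at B3LYP-D3(BJ)/ma-def2-SVP (with p functions on hydrogen), 19.4 kcal/mol at B3LYP-D3(BJ)/def2-TZVP, 27.0 kcal/mol at M06-2X/def2-TZVP and 25.4 kcal/mol at ωB97M-V/def2-TZVP.

And what does the medium contribute? Three continua can be set against the gas phase. For the first, going from the gas phase to a conductor-like polarizable continuum model of dichloromethane at B3LYP-D3(BJ)/ma-def2-SVP (with p functions on hydrogen), both on the geometries optimised in a conductor-like polarizable continuum model of acetonitrile, in electronic energy, lowers the barrier, counted from the separated molecules, by 10.1 kcal/mol. For the second, going from the gas phase to a conductor-like polarizable continuum model of acetonitrile at B3LYP-D3(BJ)/ma-def2-SVP (with p functions on hydrogen), both on the geometries optimised in a conductor-like polarizable continuum model of acetonitrile, in electronic energy, lowers the barrier, counted from the separated molecules, by 11.5 kcal/mol. For the third, going from the gas phase to a conductor-like polarizable continuum model of water at B3LYP-D3(BJ)/ma-def2-SVP (with p functions on hydrogen), both on the geometries optimised in a conductor-like polarizable continuum model of acetonitrile, in electronic energy, lowers the barrier, counted from the separated molecules, by 11.8 kcal/mol.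

Where does the step lead? The path closes on a reaction energy of -1.7 kcal/mol in electronic energy between the minima at the two ends of the path at ωB97M-V/def2-TZVP//B3LYP-D3(BJ)/ma-def2-SVP (with p functions on hydrogen) in a conductor-like polarizable continuum model of acetonitrile. Another level returns a reaction energy of -5.7 kcal/mol in electronic energy between the minima at the two ends of the path at B3LYP-D3(BJ)/ma-def2-SVP (with p functions on hydrogen) in a conductor-like polarizable continuum model of acetonitrile. The step also shows a reaction energy of -0.3 kcal/mol in electronic energy between the separate, relaxed molecules of the two sides at ωB97M-V/def2-TZVP//B3LYP-D3(BJ)/ma-def2-SVP (with p functions on hydrogen) in a conductor-like polarizable continuum model of acetonitrile. The blind forecast of 11.0 kcal/mol for the reaction energy in electronic energy between the separate, relaxed molecules of the two sides at ωB97M-V/def2-TZVP//B3LYP-D3(BJ)/ma-def2-SVP (with p functions on hydrogen) in a conductor-like polarizable continuum model of acetonitrile lies 11.3 kcal/mol over the calculated value.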